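`[CH:6]#[N+:8][O-:3].C[C:4](c1ncco1)=[S:7]>>C[C@@:4]1(c2ncco2)[O:3][N:8]=[CH:6][S:7]1`

`[CH:6]#[N+:8][O-:3].C[C:4](C)=[S:7]>>C[C:4]1(C)[O:3][N:8]=[CH:6][S:7]1`

The pair shown is made of two reactions of a single class: from left to right as drawn, a 1,3-dipolar cycloaddition of a nitrile oxide to a thiocarbonyl group each time.

The oxazol-2-yl member and the methyl member have one nitrile oxide in common on the left-hand side: C6 is triply bonded to N8, N8 is singly bonded to O3, and the formal charges are positive on N8 and negative on O3. The other molecule on the left-hand side of each member is a thiocarbonyl compound with S7 doubly bonded to C4. In the methyl member C4 carries two methyl groups; in the oxazol-2-yl member it carries one methyl group and an oxazol-2-yl group, bound through the ring carbon between the ring nitrogen and the ring oxygen. The right-hand side of each reaction is one molecule, with a ring of five atoms running C4, O3, N8, C6, S7 and back to C4. Two bonds are new there: C6-S7 and O3-C4. S7-C4 drops to a single bond, and C6-N8 drops from a triple to a double bond; the formal charges on N8 and O3 are gone. The one group changed between the members is the oxazol-2-yl group, which is a methyl group in the methyl member. On both sides it sits directly on C4, an atom whose bonds change.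

Structures are not part of the comparison: reactants and products are those of B3LYP-D3(BJ)/def2-SVP, and so are the harmonic frequencies; the four reaction energies are computed at B3LYP-D3(BJ)/def2-SVP for the gas phase; lower means further towards the negative; at 1.0 kcal/mol or less apart, two reaction energies are too close to call; a reaction energy is, for both members, the difference between the separate, relaxed molecules of the two sides, left-hand side subtracted from right-hand side; each free energy is that of ideal gases at 1 atm and 298.15 K; two molecules end as one in both reactions: translation and rotation are given up for vibration, a loss of entropy that the free energy counts and the electronic energy does not. For the reaction energy in electronic energy the calculation returns -35.1 kcal/mol for the oxazol-2-yl member and -40.7 kcal/mol for the methyl member: a difference of 5.6 kcal/mol, and the methyl member lies lower. Taken in free energy, the reaction energy is -19.6 kcal/mol in the oxazol-2-yl member's case and -24.3 kcal/mol in the methyl member's; the methyl member's reaction energy is the lower of the two, by 4.7 kcal/mol. The methyl member's reaction energy less the oxazol-2-yl member's equals the energy of an exchange on paper, in which the methyl member's reaction runs forwards and the oxazol-2-yl member's backwards. On going from electronic energy to free energy the reaction energy of the oxazol-2-yl member shifts by +15.5 kcal/mol, the one of the methyl member by +16.4 kcal/mol; the difference reads -5.6 kcal/mol in electronic energy and -4.7 kcal/mol in free energy and so changes by 0.9 kcal/mol. For 83 pairs from 59 reactions of the class, one reaction energy shifts by 16.4 kcal/mol and a pair's difference by 0.8 kcal/mol (median sizes); in eight pairs out of ten the difference changes by 1.0 kcal/mol at most; ranking is possible in electronic energy for 55 pairs: in free energy the ranking comes out the same in 53, opposite in none, too close to call in 2; that count includes this pair. In the case of one more pair from this class, estimate the difference in free energy by the one in electronic energy; eight times out of ten the two lie within 1.0 kcal/mol; of the 55 ranked pairs the ranking survives in 53; single reaction energies are shifted at least twice as much, 16.4 kcal/mol against 0.8 kcal/mol in the median; the 1.0 kcal/mol reflects how the differences scatter, not how accurate the harmonic treatment is. The rule, applied to this pair, misses by 0.9 kcal/mol, within the 1.0 kcal/mol allowed; the methyl member stays the lower member, in electronic energy and in free energy.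

How often such an estimate holds was counted on some computed cases of the class; for further cases it may hold less often.

On the same geometries the more reliable ωB97M-V/def2-TZVP gives electronic reaction energies of -43.5 kcal/mol for the oxazol-2-yl member and -47.3 kcal/mol for the methyl member.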